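The question is how high the barrier of the step below stands, how long the changing bonds are at the transition state, and where that transition state lies on the path.

The forecaster could see the structures, the bonds that change, the level and the medium, and it could see no number of the calculation. The reaction as drawn is `c1ccc([C:9]#[N+:8][CH2-:6])cc1.Fc1ccccc1[C:2]#[CH:5]>>Fc1ccccc1[C:2]1=[CH:5][C:9](c2ccccc2)=[N:8][CH2:6]1`. The step drawn here, read from left to right, is a 1,3-dipolar cycloaddition of a nitrile ylide to an alkyne. For the two molecules on the left, partner A is `[CH2-:6][N+:8]#[C:9]c1ccccc1`, which bears C6, N8 and C9, and partner B is `[CH:5]#[C:2]c1ccccc1F`, which bears C2 and C5. In partner A, C6 is the methylene end, N8 stands in the middle, and C9 carries the phenyl group. In partner B, C2 carries the fluorophenyl group and C5 carries the terminal hydrogen. Two bonds form, C9-C5 and C6-C2, and they close the ring. The product `Fc1ccccc1[C:2]1=[CH:5][C:9](c2ccccc2)=[N:8][CH2:6]1` holds a five-membered ring with one nitrogen atom. C5-C2 is drawn as a triple bond in partner B and as a double bond in the product, and N8-C9 as a triple bond in partner A and as a double bond in the product.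

The forecast starts from the dipole. The forecaster reasoned that a nitrile ylide would be a highly reactive dipole, with a high-lying occupied orbital largely on C6 (probably a mistake, since in such an ylide this orbital is usually largest on the nitrile carbon, C9) that would interact with the empty orbital of the alkyne. That should make the barrier low. The phenyl group on C9 was thought to temper the reactivity slightly. The fluorophenyl group on C2 was thought to help a little. For the geometry, the forecaster reasoned that C6 would attack C2. It expected C6-C2 to be the shorter of the two forming bonds and C9-C5 to be the longer one. The forecaster also thought that the aryl group on C2 would keep C6-C2 from becoming very short. Both distances should be long beside the finished ring bonds. The forecaster concluded that the transition state should be early, since the reaction should release a great deal of energy.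

Now the calculation, beginning with the overall form of the path. The path has a single stage. The optimised saddle point has C9-C5 at 2.32 Å at the transition state; the forecast of 2.55 Å for C9-C5 came out 0.23 Å too long. The second of the two forming bonds appears there as C6-C2 at 2.68 Å; the forecast of 2.35 Å for C6-C2 came out 0.33 Å too short. For scale, the product carries C9-C5 at 1.47 Å at the product end of the path and C6-C2 at 1.51 Å.

Distances alone leave open how far the electrons have reorganised, and bond orders address that. Here bond orders are Wiberg bond orders in the IAO basis and charges are IAO charges, at B3LYP-D3(BJ)/def2-SVP. The saddle point has a bond order of 0.25 for C9-C5 at the transition state and a bond order of 0.15 for C6-C2. Among the bonds already present, the same structure has a bond order of 2.58 for C5-C2 and a bond order of 1.51 for C6-N8. Measured along the whole path, C9-C5 stands at 22% of its change in bond order, and C6-C2 stands at 15% of its change in bond order. On average the two forming bonds stand at 18% of their change in bond order. The blind forecast that the transition state would be early holds: this is an early transition state. Across the gap between the two molecules, partner A has given up 0.16 e of charge at the transition state, and partner B has taken up 0.16 e of charge at the transition state.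

The energy of the step comes last, and for it energies are given in electronic energy at ωB97X-D/def2-TZVP//B3LYP-D3(BJ)/def2-SVP in the gas phase, unless something else is named, and a barrier is counted from the separated molecules. Across the step as a whole, the calculation gives a reaction energy of -97.2 kcal/mol in electronic energy between the separate, relaxed molecules of the two sides at ωB97X-D/def2-TZVP//B3LYP-D3(BJ)/def2-SVP in the gas phase. Splitting the saddle point into the cost of shaping each molecule and the attraction between them, the 8.2 kcal/mol of electronic energy to distort partner A, the 5.7 kcal/mol of electronic energy to distort partner B and the electronic interaction energy of -10.7 kcal/mol between them add up to the barrier of 3.2 kcal/mol in electronic energy above the separated molecules at B3LYP-D3(BJ)/def2-SVP in the gas phase. For the height itself, with the saddle point and the minima on both sides kept as optimised at B3LYP-D3(BJ)/def2-SVP, the barrier in electronic energy above the separated molecules in the gas phase comes to 3.2 kcal/mol at B3LYP-D3(BJ)/def2-SVP, 2.0 kcal/mol at B3LYP-D3(BJ)/6-31G(d), 4.1 kcal/mol at PBE0-D3(BJ)/def2-TZVP, 7.4 kcal/mol at ωB97M-V/def2-TZVP and 8.2 kcal/mol at ωB97X-D/def2-TZVP. The blind forecast of 11.0 kcal/mol for the barrier in electronic energy above the separated molecules at ωB97X-D/def2-TZVP//B3LYP-D3(BJ)/def2-SVP in the gas phase came out 2.8 kcal/mol too high.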